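How high is the barrier of the step `Fc1c(F)c(F)c(/[N:3]=[CH:2]/[C:8]2=[C:6]([CH3:7])CCC2)c(F)c1F>>Fc1c(F)c(F)c([NH:3]/[CH:2]=[C:8]2/CCC[C:6]2=[CH2:7])c(F)c1F`, and from where and at what level is it counted?

N3 carries a pentafluorophenyl ring and is double-bonded to C2. C2 bears one hydrogen and is joined to C8. C8 is double-bonded to C6, and C6 carries the methyl carbon C7. H7 is one of the hydrogens of that methyl group. The carbon ring of the reactant has five members. In the step, H7-C7 breaks and H7-N3 forms. C7-C6 and C8-C2 each rise to a double bond, while C6-C8 and C2-N3 each drop to a single bond.

As drawn, from left to right, this step is a [1,5] sigmatropic shift of hydrogen from a methyl group, cis to the imine carbon and facing the lone pair of nitrogen, to the nitrogen of a 1-azadiene, giving a dienamine.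

The forecaster reasoned that a carbon-hydrogen bond would have to be stretched considerably. The forecaster argued that the nitrogen lone pair and the strength of the forming nitrogen-hydrogen bond should help the hydrogen along. It mistakenly expected the pentafluorophenyl ring to increase the appetite of N3 for the hydrogen; that electron-withdrawing ring in fact makes the nitrogen less basic. For the energy of the product, the forecaster reasoned that the step would give up a tetrasubstituted ring double bond conjugated to the imine. It reasoned that a methylene on the ring would be the poorer alkene. It thought that an imine should be slightly preferred over an enamine. It expected conjugation of the nitrogen lone pair into the diene and the aryl group to offset part of that loss. The forecaster concluded that the product would lie somewhat above the reactant.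

The setting, unless another is named: electronic energy, ωB97M-V/def2-TZVP//B3LYP-D3(BJ)/def2-SVP, the gas phase, with a barrier measured from the reactant at its lowest located minimum.

The calculation gives a 30.0 kcal/mol barrier in electronic energy above the reactant at its lowest located minimum at ωB97M-V/def2-TZVP//B3LYP-D3(BJ)/def2-SVP in the gas phase. On the height of this climb, the blind forecast of 33.0 kcal/mol for the barrier in electronic energy above the reactant at its lowest located minimum at ωB97M-V/def2-TZVP//B3LYP-D3(BJ)/def2-SVP in the gas phase came out 3.0 kcal/mol too high.

The path itself starts from a minimum of its own at the reactant end, and that zero yields a 29.7 kcal/mol barrier in electronic energy above the minimum at the reactant end of the path at ωB97M-V/def2-TZVP//B3LYP-D3(BJ)/def2-SVP in the gas phase.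

Now the level of theory, on unchanged geometries: the barrier in electronic energy above the reactant at its lowest located minimum in the gas phase, always with the saddle point and the minima on both sides as optimised at B3LYP-D3(BJ)/def2-SVP, comes to 26.2 kcal/mol at B3LYP-D3(BJ)/def2-SVP, 29.9 kcal/mol at B3LYP-D3(BJ)/6-31G(d), 29.0 kcal/mol at M06-2X/6-311+G(d,p), 31.1 kcal/mol at M06-2X/6-31G(d) and 30.0 kcal/mol at ωB97M-V/def2-TZVP. Set against B3LYP-D3(BJ)/def2-SVP, B3LYP-D3(BJ)/6-31G(d)//B3LYP-D3(BJ)/def2-SVP raises the barrier, counted from the reactant at its lowest located minimum, by 3.7 kcal/mol; both barriers are in electronic energy in the gas phase. Again on the same geometries, set against B3LYP-D3(BJ)/def2-SVP, M06-2X/6-31G(d)//B3LYP-D3(BJ)/def2-SVP raises the barrier, counted from the reactant at its lowest located minimum, by 4.9 kcal/mol; both barriers are in electronic energy in the gas phase. Likewise, set against B3LYP-D3(BJ)/def2-SVP, M06-2X/6-311+G(d,p)//B3LYP-D3(BJ)/def2-SVP raises the barrier, counted from the reactant at its lowest located minimum, by 2.8 kcal/mol; both barriers are in electronic energy in the gas phase.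

The path closes with a 4.5 kcal/mol reaction energy in electronic energy between the minima at the two ends of the path at ωB97M-V/def2-TZVP//B3LYP-D3(BJ)/def2-SVP in the gas phase. The calculation also has a 3.2 kcal/mol reaction energy in electronic energy between the minima at the two ends of the path at B3LYP-D3(BJ)/def2-SVP in the gas phase. The step ends with a 4.8 kcal/mol reaction energy in electronic energy between the reactant and the product, each at its lowest located minimum at ωB97M-V/def2-TZVP//B3LYP-D3(BJ)/def2-SVP in the gas phase. The blind forecast of 4.0 kcal/mol for the reaction energy in electronic energy between the reactant and the product, each at its lowest located minimum at ωB97M-V/def2-TZVP//B3LYP-D3(BJ)/def2-SVP in the gas phase came out 0.8 kcal/mol too low, which counts as a hit.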